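Take the step as drawn, `C[C:1]#[C:6][CH2:9][O:5][S@:8](=O)Cc1ccccc1>>C[C:1](=[C:6]=[CH2:9])[S:8](=O)(Cc1ccccc1)=[O:5]`, and start with what sits on the reacting atoms. What does C1 carry? A methyl group, and a triple bond to C6. What is on the other side of that triple bond? C6 is joined to C9, a methylene carbon, and C9 is bonded to O5. O5 is bonded to S8, which also holds a benzyl group and a doubly bonded oxygen.

What must change to reach the right-hand side? C1-S8 forms, and C9-O5 breaks. C6-C9 rises to a double bond, and O5-S8 rises to a double bond. C1-C6 is drawn triple on the left and double on the right. The methyl group stays on C1, and the benzyl group stays on S8. The step drawn here, read from left to right, is a [2,3] rearrangement of a propargyl sulfinate to an allenyl sulfone.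

Where does the calculation come in? The saddle point and the minima on both sides were optimised at B3LYP-D3(BJ)/def2-SVP in gas phase. At the saddle point the reacting atoms form a ring of five atoms. Every other level you meet today is a single point on those structures. Two questions are open. How high is the barrier at each level? And what does each level give for the reaction energy?

One convention for everything that comes: unless the sentence names something else, read every energy as electronic energy at B3LYP-D3(BJ)/def2-SVP in the gas phase and every barrier as measured from the minimum at the reactant end of the path. The climb to the saddle point is a 34.8 kcal/mol barrier at B3LYP-D3(BJ)/def2-SVP in the gas phase, in electronic energy, above the minimum at the reactant end of the path. And the step as a whole? It comes with a reaction energy of -0.5 kcal/mol at B3LYP-D3(BJ)/def2-SVP in the gas phase, in electronic energy, between the minima at the two ends of the path.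

Now keep the basis set and take the dispersion term away. What do you get? Here the climb comes out as a 36.7 kcal/mol barrier at B3LYP/def2-SVP//B3LYP-D3(BJ)/def2-SVP in the gas phase, in electronic energy, above the minimum at the reactant end of the path. The step as a whole comes with a reaction energy of 3.4 kcal/mol at B3LYP/def2-SVP//B3LYP-D3(BJ)/def2-SVP in the gas phase, in electronic energy, between the minima at the two ends of the path. Seen from the other side, at B3LYP-D3(BJ)/def2-SVP, in electronic energy, the D3(BJ) dispersion term lowers the barrier, counted from the minimum at the reactant end of the path, by 1.9 kcal/mol.

Next, keep the dispersion term and swap the basis set. What now? The climb comes out as a 31.8 kcal/mol barrier at B3LYP-D3(BJ)/6-31G(d)//B3LYP-D3(BJ)/def2-SVP in the gas phase, in electronic energy, above the minimum at the reactant end of the path. For the whole step you have a reaction energy of -4.9 kcal/mol at B3LYP-D3(BJ)/6-31G(d)//B3LYP-D3(BJ)/def2-SVP in the gas phase, in electronic energy, between the minima at the two ends of the path. Going from B3LYP-D3(BJ)/def2-SVP to B3LYP-D3(BJ)/6-31G(d)//B3LYP-D3(BJ)/def2-SVP, in electronic energy in the gas phase, lowers the barrier, counted from the minimum at the reactant end of the path, by 3.0 kcal/mol.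

Last, take a different functional and a different basis set at once. What does this pair give? The climb comes out as a 40.0 kcal/mol barrier at M06-2X/6-311+G(d,p)//B3LYP-D3(BJ)/def2-SVP in the gas phase, in electronic energy, above the minimum at the reactant end of the path. For the whole step you have a reaction energy of 0.5 kcal/mol at M06-2X/6-311+G(d,p)//B3LYP-D3(BJ)/def2-SVP in the gas phase, in electronic energy, between the minima at the two ends of the path. Going from B3LYP-D3(BJ)/def2-SVP to M06-2X/6-311+G(d,p)//B3LYP-D3(BJ)/def2-SVP, in electronic energy in the gas phase, raises the barrier, counted from the minimum at the reactant end of the path, by 5.2 kcal/mol. Outside that comparison, ωB97M-V/def2-TZVP, which benchmarks usually find more accurate, gives this step a barrier of 34.4 kcal/mol and a reaction energy of -12.2 kcal/mol on the same geometries. In electronic energy the path therefore ends below its start, not above.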